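You start with what sits on and next to the reacting atoms in this reaction: `CO[C:2]1=[CH:3][C@@H:6]([SiH3:9])[CH:1]=[CH:4]1>>CO[C:2]1=[CH:4][C@H:1]([SiH3:9])[CH:6]=[CH:3]1`. C6 carries the silyl group, Si9, and one hydrogen; C1 next to it carries one hydrogen, and so does C3 on its other side. As drawn, from left to right, this step is a [1,5]-sigmatropic shift of a silyl group around a cyclopentadiene ring.

What is the molecule on the left? `CO[C:2]1=[CH:3][C@@H:6]([SiH3:9])[CH:1]=[CH:4]1` is a five-membered carbon ring with two double bonds. Walk around it and you meet C2, C3, C6, C1 and C4, and then C2 again. One double bond joins C2 and C3, and the other joins C1 and C4. C6 is the one saturated carbon of the ring. A methoxy group stands on C2, with its oxygen bonded directly to the ring, and C2 has C3 and C4 as its ring neighbours.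

Which bonds change? Si9-C6 breaks and Si9-C1 forms, and the silyl group ends up on the ring neighbour of its old carbon. In the ring, C1-C4 drops to a single bond and C2-C3 drops to a single bond, while C6-C3 rises to a double bond and C4-C2 rises to a double bond.

What is new in the product, `CO[C:2]1=[CH:4][C@H:1]([SiH3:9])[CH:6]=[CH:3]1`? C1 is now the saturated carbon, bearing the silyl group and one hydrogen, and C6 bears one hydrogen. Now set the plain structures side by side, `COC1=C[C@@H]([SiH3])C=C1` and `COC1=C[C@H]([SiH3])C=C1`: the atoms are connected alike, the stereo marks at the saturated carbon are opposite, and the two molecules are mirror images.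

Electronic energies in the gas phase, barriers from the reactant at its lowest located minimum; both levels on geometries from B3LYP-D3(BJ)/def2-SVP. The barrier of this step: 16.9 kcal/mol at B3LYP/def2-SVP; 16.5 kcal/mol at B3LYP-D3(BJ)/def2-SVP; the move, -0.4 kcal/mol. Eight of ten of the 212 steps of its class computed alike show a move between -1.1 kcal/mol and +0.4 kcal/mol, with a median of -0.4 kcal/mol: this step lies inside that span. Between B3LYP/def2-SVP and B3LYP-D3(BJ)/def2-SVP the class's median move is small, -0.4 kcal/mol: on a next step of this class computed alike it is the allowance that counts: 0.8 kcal/mol around the barrier at B3LYP/def2-SVP with the median added, as in eight of ten or more of these steps. Held against this step: the sum, 16.5 kcal/mol, lies 0.0 kcal/mol from the barrier at B3LYP-D3(BJ)/def2-SVP, 16.5 kcal/mol: inside the allowance.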